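`Cl[Si:6]Cl.C[SiH:8](C)C`

Let us start with what we can read off the board. Si6 carries two chlorine atoms and nothing else. Si8 carries three methyl groups and the hydrogen H8. Written out, the step is `Cl[Si:6]Cl.C[SiH:8](C)C>>C[Si:8](C)(C)[SiH:6](Cl)Cl`. As drawn, from left to right, this step is an insertion of a silylene into the Si-H bond of a hydrosilane. The silylene in this step bears a hetero atom on its silicon. Three bonds are involved: Si6-Si8 forms, Si6-H8 forms, and Si8-H8 breaks.

What should we look for, going only by these structures? The forecaster reasoned that the two chlorines would make Si6 a reluctant partner. It reasoned that the methyl groups on Si8 would make H8 easier to release. The forecaster judged that the barrier would come from a balance between these two effects. The forecaster pictured an empty orbital on Si6 pulling electron density from the Si8-H8 bond. It expected H8 to migrate toward Si6 before the lone pair on Si6 closed the Si6-Si8 bond. The forecaster concluded that the path would run in two stages, a hydrogen transfer and then a closure. The forecaster reasoned that the transition state should sit near the middle of the path because the hydrogen transfer would have to come first.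

Now we turn to the calculation and walk the path from the reactant end. We need one convention for energies: unless something else is named, an energy here is an electronic energy at B3LYP-D3(BJ)/def2-SVP in the gas phase, and a barrier is counted from the complex of the two partners. We need another for bonds: bond orders are Wiberg bond orders in the IAO basis.

We put our chalk on Si6, Si8 and H8, and in the calculation 23% into the stretch of the path in which the bonds change, the electronic energy at B3LYP-D3(BJ)/def2-SVP in the gas phase stands at 14.9 kcal/mol above the complex of the two partners; Si6-Si8 is 2.69 Å long (bond order 0.24), Si6-H8 is 1.79 Å long (0.36), Si8-H8 is 1.56 Å long (0.57).

Next on the board is the saddle point. Where on the stretch does it lie? The transition state comes at 60% of the stretch of the path in which the bonds change. How high is the saddle point? The calculation finds a 19.7 kcal/mol barrier in electronic energy above the complex of the two partners at ωB97M-V/def2-TZVP//B3LYP-D3(BJ)/def2-SVP in the gas phase. Beside it we write a 24.5 kcal/mol barrier in electronic energy above the complex of the two partners at B3LYP-D3(BJ)/def2-SVP in the gas phase. On the height, the blind forecast of 12.0 kcal/mol for the barrier in electronic energy above the complex of the two partners at B3LYP-D3(BJ)/def2-SVP in the gas phase came out 12.5 kcal/mol too low. The blind forecast that the transition state would be central holds: the three forming and breaking bonds have made 60% of their change in bond order at the transition state, on average: by that measure (under 40% early, over 60% late) it is central; where it lies on the way, in per cent of the stretch, is another measure. For the two bonds to H8, Si6-H8 and Si8-H8 are about equally far along at the transition state.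

How many stages does the path run in? The blind forecast that the path would run in two stages does not hold: along the path the bonds change in one stage. We write one midpoint for each bond. Si6-H8 is half changed at 53% of the stretch of the path in which the bonds change; Si6-Si8 is half changed at 54% of that stretch; Si8-H8 is half changed at 56% of that stretch. The blind forecast that Si6-H8 would change before Si6-Si8 along the path stays open: the calculation does not settle it.

Then we look again at Si6, Si8 and H8: 77% into the stretch of the path in which the bonds change, the electronic energy at B3LYP-D3(BJ)/def2-SVP in the gas phase stands at 21.3 kcal/mol above the complex of the two partners; Si6-Si8 is 2.38 Å long (bond order 0.74), Si6-H8 is 1.57 Å long (0.80), Si8-H8 is 2.09 Å long (0.12). At 77% of that stretch the path is not yet at its end: the energy there lies 45.9 kcal/mol above the minimum at the product end of the path. The calculation gives a reaction energy of -24.6 kcal/mol in electronic energy between the minima at the two ends of the path at B3LYP-D3(BJ)/def2-SVP in the gas phase.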